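The forecaster saw the drawn structures and the list of bonds that change; it saw no number of the calculation. The reaction as drawn is `COc1cc(O)c(C2C=C(c3ccccc3)N([C:3](=[O:1])[O:8][C:9]([CH3:5])(C)C)CCN=2)c(c1)OC>>[OH:1][C:3](=[O:8])N1CCN=C(C=C1c1ccccc1)c1c(cc(OC)cc1OC)O.C[C:9](C)=[CH2:5]`.

Read left to right, the step is a loss of isobutene from a tert-butyl carbamate.

What can be read off the drawing? In the reactant, C3 is a carbonyl carbon on a ring nitrogen, with O1 as its carbonyl oxygen and O8 as the link to the tertiary carbon C9. C5 is one of the three methyl carbons on C9, and H5 is one of the hydrogens on C5. In the products, the former H5 sits on O1 and the ring nitrogen keeps C3, while C9 and C5 are the double bond of a separate alkene. One bond forms, O1-H5, and two break, O8-C9 and C5-H5. In the same step C3-O1 falls to a single bond, C3-O8 becomes a double bond, and C9-C5 becomes a double bond.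

What should the transition state look like, and how high should the barrier be? The forecaster reasoned that the tertiary centre C9 would stabilise positive charge very well. It expected an ion-pair-like transition state, with tert-butyl cation character on one side and carbamate anion character on the other. It expected O8-C9 to stretch far ahead of the hydrogen transfer, to a very long bond. It expected C5-H5 to be only moderately extended, with H5 closer to C5 than to O1.

The forecaster assumed that the nitrogen would donate into the carbonyl group and help O1 pull H5. It reasoned that the same lone pair would also be shared with the enamine-like unit beside the phenyl-bearing alkene and the imine. The forecaster judged that two effects of this sharing would roughly offset each other: O1 would be a little less basic and the carbamate a slightly better leaving group. The forecaster argued that charge separation in the gas phase would keep the barrier up. It concluded on a value for the barrier.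

How high is the barrier? The neural network potential OrbMol v2 provided the energies and structures. The potential mimics ωB97M-V with def2-TZVPD. Each electronic energy carries a correction from a small network taught on similar steps at the potential's target DFT level. The zero is the path's first minimum, with gas-phase electronic energy. The step comes out with an activation barrier of 42.8 kcal/mol. The blind guess of 38.0 kcal/mol for the barrier lies 4.8 kcal/mol under the calculated value. One starting conformer underlies the barrier.

And the energy of the products? For them the computation returns an energy of reaction of 13.5 kcal/mol from start to end of the path, the products lying together as one complex.

Now the bonds themselves. GFN2-xTB gave the Wiberg bond orders. Around C3 stand a bond order of 1.33 for C3-O1 in the transition state and a bond order of 1.43 for C3-O8. Next comes a bond order of 1.37 for C9-C5.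

What of the new bond to hydrogen? It appears with an O1-H5 separation of 1.37 Å in the transition state and a bond order of 0.30 for O1-H5. Then comes an O1-H5 distance of 0.98 Å at the product end of the path.

The next question is the carbon-oxygen bond to the tertiary carbon. The computed structure has O8-C9 measuring 1.46 Å at the reactant end of the path. The computed values beside it are a bond order of 0.22 for O8-C9 in the transition structure and an O8-C9 distance of 2.16 Å in the transition structure. The guess of 2.35 Å for O8-C9 is 0.19 Å longer than the calculated value.

One more bond remains, the carbon-hydrogen bond at the methyl group. Here the computation shows C5-H5 measuring 1.09 Å in the path's first minimum. Opposite it stand a bond order of 0.52 for C5-H5 in the transition state and a C5-H5 distance of 1.27 Å at the transition state. The guess of 1.26 Å for C5-H5 is 0.01 Å shorter than the calculated value. The electronic energies hold no zero-point energy, and a hydrogen moves in this step.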